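The question set: follow the step `C[C:2]#[CH:5].Fc1ccccc1[S:6][OH:7]>>C/[CH:2]=[CH:5]/[S@@:6](c1ccccc1F)=[O:7]` along its path, and say which bonds change, where the transition state lies and how the bonds keep pace with one another.

In `[CH:5]#[C:2]C` the triple bond joins C2 to C5. C2 carries the methyl group, and C5 is the terminal carbon with a hydrogen of its own. In `[OH:7][S:6]c1ccccc1F` the sulfur S6 stands between the fluorophenyl ring and O7, and the ring has its fluorine on the carbon next to the one that bears S6. O7 carries H7. In `C/[CH:2]=[CH:5]/[S@:6](=[O:7])c1ccccc1F` H7 has moved to C2, S6 sits on C5, and O7 remains on S6 as the sulfoxide oxygen. C2-C5 stands triple on the left and double on the right, and S6-O7 single on the left and double on the right. So two bonds must form, C2-H7 and C5-S6, and one must break, O7-H7. H7 and S6 both come from the same partner, and they end on the two carbons of the former triple bond.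

The step drawn here, read from left to right, is a syn addition of a sulfenic acid to an alkyne over five centres, giving the vinyl sulfoxide.

What remains open takes the calculation. Throughout, energies are given in electronic energy at B3LYP-D3(BJ)/def2-SVP in the gas phase and a barrier is counted from the complex of the two partners, unless something else is named. Also, by bond order is meant the Wiberg bond order in the IAO basis, by charge the IAO charge. The path runs in one stage.

The atoms to watch are H7, C2, C5, S6 and O7. The point at 2% of the stretch of the path in which the bonds change has an electronic energy at B3LYP-D3(BJ)/def2-SVP in the gas phase of 8.3 kcal/mol above the complex of the two partners, with 1.91 Å for C2-H7 (bond order 0.07), 2.70 Å for C5-S6 (0.08), 0.99 Å for O7-H7 (0.78).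

Where does the transition state lie? 40% of the stretch of the path in which the bonds change lies before the transition state. Is it early, central or late? At the transition state the three forming and breaking bonds stand, on average, at 41% of their change in bond order; under 40% counts as early and over 60% as late, so it is central; the per cent of the stretch measures something else, the place on the way. How high does it stand? The calculation gives a barrier that comes to 19.5 kcal/mol above the complex of the two partners, in electronic energy at B3LYP-D3(BJ)/def2-SVP in the gas phase. Beside it stands a barrier that comes to 23.1 kcal/mol above the complex of the two partners, in electronic energy at ωB97M-V/def2-TZVP//B3LYP-D3(BJ)/def2-SVP in the gas phase.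

Do O7-H7 and C2-H7 change together or one after the other? Along the path O7-H7 and C2-H7 change together. How far into the stretch does each of the three bonds reach the midpoint of its change? In the calculation, C2-H7 has made half of its change by 42% of the stretch of the path in which the bonds change, C5-S6 has made half of its change by 43% of that stretch, and O7-H7 has made half of its change by 42% of that stretch. Which of O7-H7 and C2-H7 stands further along at the transition state? O7-H7 and C2-H7 are about equally far along at the transition state.

The atom to look at now is H7, with its bonds to O7 and C2. The point at 51% of the stretch of the path in which the bonds change has an electronic energy at B3LYP-D3(BJ)/def2-SVP in the gas phase of 13.5 kcal/mol above the complex of the two partners, with 1.15 Å for C2-H7 (bond order 0.71), 2.31 Å for C5-S6 (0.57), 1.53 Å for O7-H7 (0.19). The point at 51% of that stretch is not the path's end: its energy stands 29.3 kcal/mol above the minimum at the product end of the path. The step as drawn has a -15.8 kcal/mol reaction energy between the minima at the two ends of the path, in electronic energy at B3LYP-D3(BJ)/def2-SVP in the gas phase.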